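Study notes, reactant end of the path: two partners, every bond as drawn. The reaction as drawn: `CC(=O)[C:5]#[N+:8][S-:1].C/[N:3]=[CH:2]/CCC#N>>CC(=O)[C:5]1=[N:8][S:1][N:3](C)[C@@H:2]1CCC#N`. The step drawn here, read from left to right, is a 1,3-dipolar cycloaddition of a nitrile sulfide to an imine. This way round is computed here as a rival to the other one; whether partners of these two kinds take it in an experiment is not said here.

The left partner is `CC(=O)[C:5]#[N+:8][S-:1]`. An acetyl group sits on C5, C5 is triple-bonded to N8, N8 carries the formal plus charge, and S1 on N8 carries the formal minus charge. So C5, N8 and S1 make a three-atom chain with C5 and S1 at its ends. The right partner is `C/[N:3]=[CH:2]/CCC#N`. N3 bears a methyl group and is double-bonded to C2, and C2 bears two methylene groups and then a cyano group.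

The drawn product is `CC(=O)[C:5]1=[N:8][S:1][N:3](C)[C@@H:2]1CCC#N`. It holds a five-membered ring, with no formal charges left. Its ring atoms are C5, N8, S1, N3 and C2, in that sequence. Two bonds form: C5-C2 and S1-N3. C2-N3 drops to a single bond. C5-N8 is drawn double in the ring. N8 takes no new bond. The acetyl group stays on C5, the methyl group on N3 and the chain on C2, which is a stereocentre as drawn.

Conventions for the numbers from here on. The level is B3LYP-D3(BJ)/def2-SVP in the gas phase and the energies are given in electronic energy, unless something else is named; a barrier is counted from the complex of the two partners. The bond orders are of Wiberg's kind, in the IAO basis.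

The atoms to watch are C5 and C2 on one side of the ring and S1 and N3 on the other. Take C5-C2 and S1-N3 in the calculation: at 4% of the stretch of the path in which the bonds change the electronic energy at B3LYP-D3(BJ)/def2-SVP in the gas phase is 8.7 kcal/mol above the complex of the two partners, with C5-C2 at 2.53 Å (bond order 0.06), S1-N3 at 2.95 Å (0.05). Along the path the bonds change in one stage.

Where does the transition state lie? The transition state comes at 38% of the stretch of the path in which the bonds change. How far have the bond changes come there? Judged by how far the bond changes have come at the transition state, 33% on average (under 40% early, over 60% late), the transition state is early; the per cent of the stretch says where it lies on the way, which is another measure. How high is it? The calculation gives a 15.6 kcal/mol barrier in electronic energy above the complex of the two partners at B3LYP-D3(BJ)/def2-SVP in the gas phase. Beside it stands a 19.1 kcal/mol barrier in electronic energy above the complex of the two partners at ωB97M-V/def2-TZVP//B3LYP-D3(BJ)/def2-SVP in the gas phase. And what do C5-C2 and S1-N3 look like at that point? In the computed path, at 38% of the stretch of the path in which the bonds change the electronic energy at B3LYP-D3(BJ)/def2-SVP in the gas phase is 15.6 kcal/mol above the complex of the two partners, with C5-C2 at 2.07 Å (bond order 0.37), S1-N3 at 2.66 Å (0.26).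

Now C5-C2 and S1-N3 again, in the calculation: at 100% of that stretch the energy is -17.0 kcal/mol, with C5-C2 at 1.54 Å (bond order 0.95), S1-N3 at 1.99 Å (0.85). At 100% of that stretch the path is not yet at its end: the energy there lies 7.3 kcal/mol above the minimum at the product end of the path. The step carries a reaction energy of -24.3 kcal/mol in electronic energy between the minima at the two ends of the path at B3LYP-D3(BJ)/def2-SVP in the gas phase. This step's reaction energy is better taken from ωB97M-V/def2-TZVP, which on the same geometries gives -36.5 kcal/mol.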